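As a synthetic chemist, I start with what the forecaster had in hand: the structures, the bonds that change, the level, the medium and what was asked. It had no number from the calculation, so no orbital energy, no charge and no length. The reaction as drawn is `COC/[CH:8]=[CH:9]/[CH:1]=[CH:2]/C.FC(F)[CH:6]=[O:4]>>COC[C@H:8]1[CH:9]=[CH:1][C@@H:2](C)[O:4][C@@H:6]1C(F)F`. As drawn, from left to right, this step is a hetero-Diels-Alder reaction of a diene with a heterodienophile. Partner A is `C/[CH:2]=[CH:1]/[CH:9]=[CH:8]/COC`, which bears C1, C2, C8 and C9, and partner B is `[O:4]=[CH:6]C(F)F`, which bears O4 and C6.

Look at the drawing first. In partner A the chain runs C8, C9, C1, C2, with the methoxymethyl group on C8 and the methyl group on C2. In partner B, C6 carries the difluoromethyl group and is double-bonded to O4. Two bonds form, C8-C6 and C2-O4. C9-C1 rises to a double bond. C8-C9 drops to a single bond, C1-C2 drops to a single bond, and C6-O4 drops to a single bond. The product is a six-membered ring holding one oxygen, with the methoxymethyl group on C8, the methyl group on C2 and the difluoromethyl group on C6.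

The forecaster reasoned that the difluoromethyl group would draw electron density away from the carbonyl and make C6 electrophilic. It reasoned that C8 should donate into C6, and that C8-C6 should be the short contact at the transition state. The forecaster thought that O4 would close onto C2 later, so that C2-O4 should stay long. The forecaster judged a carbonyl to be a poor partner for a diene in a thermal reaction. It expected the fluorinated group to make up for only part of that. The forecaster thought that the dispersion correction and the alkyl and ether groups would pull the barrier down somewhat. The forecaster concluded that the climb would still be a demanding one. The forecaster pictured a transition state that would be central, neither early nor product-like.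

Now to the calculation. The saddle point it finds has a single imaginary frequency of 444i cm-1, and the path has a single stage. Geometry comes ahead of energy here; a chemist can picture a distance. Take the carbon-carbon contact: the optimised structure has C8-C6 measuring 2.09 Å at the transition state. The forecast of 2.05 Å for C8-C6 came out 0.04 Å too short, which counts as a hit. At the oxygen end, the same structure has C2-O4 measuring 2.08 Å. The forecast of 2.45 Å for C2-O4 came out 0.37 Å too long. The finished ring has C8-C6 measuring 1.56 Å at the product end of the path and C2-O4 measuring 1.43 Å. The motion across the saddle point is worth a look too. C8-C6 makes up 59% of the stretching of the two forming bonds in the imaginary mode, and C2-O4 makes up 41% of the stretching of the two forming bonds in the imaginary mode.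

Bond orders give a second view of the same structure. The bond orders are of Wiberg's kind, in the IAO basis and the charges are IAO charges, at B3LYP-D3(BJ)/def2-SVP. The forming bonds stand at C8-C6 with a bond order of 0.44 at the transition state and C2-O4 with a bond order of 0.31. The bonds of the old chain carry C9-C1 with a bond order of 1.43, C8-C9 with a bond order of 1.39 and C1-C2 with a bond order of 1.43. The carbonyl stands at C6-O4 with a bond order of 1.46. Counted against the whole change, C8-C6 has made 46% of its change in bond order, and C2-O4 has made 33% of its change in bond order. The structure has a synchronicity of 0.84 at the transition state. The two forming bonds have made 39% of their change in bond order on average at the transition state. On the look of the transition state, the blind forecast that the transition state would be central does not hold: the transition state is early.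

Where do the electrons go? Partner A has given up 0.27 e of charge at the transition state, and partner B has taken up 0.27 e of charge at the transition state. On the orbital side, the gap from the HOMO of partner A to the LUMO of partner B at B3LYP-D3(BJ)/def2-SVP, 4.0 eV, is smaller than the gap from the HOMO of partner B to the LUMO of partner A at B3LYP-D3(BJ)/def2-SVP, 7.3 eV.

Energy is the remaining question. For the energies, the setting, unless another is named: electronic energy, PBE0-D3(BJ)/def2-TZVP//B3LYP-D3(BJ)/def2-SVP, the gas phase, with a barrier measured from the separated molecules. The path computed for this step runs through the exo saddle point, though the endo one is lower in energy. Over the whole step, the calculation gives a reaction energy of -35.2 kcal/mol in electronic energy between the separate, relaxed molecules of the two sides at PBE0-D3(BJ)/def2-TZVP//B3LYP-D3(BJ)/def2-SVP in the gas phase. What does it cost to bend the two molecules into their saddle-point shapes, and how much comes back when they meet? The 25.5 kcal/mol of electronic energy to distort partner A, the 15.2 kcal/mol of electronic energy to distort partner B and the electronic interaction energy of -31.5 kcal/mol between them add up to the barrier of 9.2 kcal/mol in electronic energy above the separated molecules at B3LYP-D3(BJ)/def2-SVP in the gas phase. The last question is how high the barrier stands. One set of structures, the saddle point and the minima on both sides as optimised at B3LYP-D3(BJ)/def2-SVP, gives a barrier in electronic energy above the separated molecules in the gas phase of 9.2 kcal/mol at B3LYP-D3(BJ)/def2-SVP, 18.0 kcal/mol at B3LYP/6-31G(d), 8.1 kcal/mol at PBE0-D3(BJ)/def2-SVP, 16.9 kcal/mol at ωB97X-D/6-311+G(d,p) and 13.5 kcal/mol at PBE0-D3(BJ)/def2-TZVP. The blind forecast of 24.0 kcal/mol for the barrier in electronic energy above the separated molecules at PBE0-D3(BJ)/def2-TZVP//B3LYP-D3(BJ)/def2-SVP in the gas phase came out 10.5 kcal/mol too high.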